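`C[B:1](C)[C:7](C)(C)[C:3](C#N)=[O:2]`

Boron B1 carries two methyl groups and is bonded to C7. C7 carries two further methyl groups and is bonded to C3. C3 carries the cyano group and is double-bonded to O2, so B1 and O2 sit at the two ends of the chain through C7 and C3. Drawn with labels, the reaction is `C[B:1](C)[C:7](C)(C)[C:3](C#N)=[O:2]>>C[B:1](C)[O:2][C:3](C#N)=[C:7](C)C`.

As drawn, from left to right, this step is a 1,3-shift of boron from carbon to oxygen in an alpha-boryl ketone.

B1-O2 forms and B1-C7 breaks. C3-O2 drops to a single bond and C7-C3 rises to a double bond.

From these structures the forecaster expected a single transition state and no intermediate. The forecaster reasoned that a boron-oxygen bond would be far stronger than a boron-carbon bond. It argued that the cyano group on C3 would further stabilise the new carbon-carbon double bond. A step with so strong a pull should have an early transition state close to the reactant. The forecaster pictured O2 leaning toward B1 to donate a lone pair into the empty orbital on boron. B1-O2 should therefore develop before B1-C7 had stretched much. The carbon-boron bond should then slide away at little cost. The forecaster weighed the cost of the cyclic arrangement against the electronic ease of the shift and the pull of the product, and it drew its value for the barrier from that balance.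

For the numbers that come next, the level is B3LYP-D3(BJ)/def2-SVP in the gas phase, the energies are given in electronic energy and a barrier is counted from the minimum at the reactant end of the path, unless something else is named. Throughout, the bond orders are of Wiberg's kind, in the IAO basis.

Where do B1, O2 and C7 stand near the reactant end? At 2% of the stretch of the path in which the bonds change, the electronic energy at B3LYP-D3(BJ)/def2-SVP in the gas phase is 4.2 kcal/mol above the minimum at the reactant end of the path, with B1-O2 at 2.34 Å (bond order 0.11), B1-C7 at 1.64 Å (0.88).

Where does the transition state lie? The transition state lies at 37% of the stretch of the path in which the bonds change. As to the character of this saddle point, the blind forecast that the transition state would be early does not hold: the two forming and breaking bonds have made 48% of their change in bond order at the transition state, on average: by that measure (under 40% early, over 60% late) it is central; where it lies on the way, in per cent of the stretch, is another measure.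

How high is it? The calculation finds a 12.9 kcal/mol barrier in electronic energy above the minimum at the reactant end of the path at ωB97M-V/def2-TZVP//B3LYP-D3(BJ)/def2-SVP in the gas phase. The path itself has a 12.5 kcal/mol barrier in electronic energy above the minimum at the reactant end of the path at B3LYP-D3(BJ)/def2-SVP in the gas phase. The blind forecast of 12.0 kcal/mol for the barrier in electronic energy above the minimum at the reactant end of the path at B3LYP-D3(BJ)/def2-SVP in the gas phase turned out 0.5 kcal/mol too low, which counts as a hit.

How do B1-O2 and B1-C7 compare at the transition state? At the transition state, B1-C7 is less advanced than B1-O2.

And over the whole stretch, do these two bonds change together or one after the other? B1-O2 is half changed at 33% of the stretch of the path in which the bonds change, and B1-C7 is half changed at 41% of that stretch. The blind forecast that B1-O2 would change before B1-C7 along the path has the numbers leaning in its favour: they put B1-O2 ahead, though not by enough on every measure for a firm call. For the shape of the path, the forecast that the path would run in one stage holds: along the path the bonds change in one stage.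

Where do B1-O2 and B1-C7 stand near the close of the stretch? At 99% of the stretch of the path in which the bonds change, the electronic energy at B3LYP-D3(BJ)/def2-SVP in the gas phase is 15.2 kcal/mol below the minimum at the reactant end of the path, with B1-O2 at 1.41 Å (bond order 1.05), B1-C7 at 2.79 Å (0.03).

From the point at 99% of that stretch the energy has 17.2 kcal/mol yet to fall to the minimum at the product end of the path. This step has a reaction energy of -32.4 kcal/mol in electronic energy between the minima at the two ends of the path at B3LYP-D3(BJ)/def2-SVP in the gas phase.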